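`O=C/[CH:5]=[CH:2]/C(F)(F)F.FC(F)(F)[C:6](=[O:8])[O:10][OH:4]>>O=C[C@@H:5]1[C@@H:2](C(F)(F)F)[O:4]1.FC(F)(F)[C:6]([OH:8])=[O:10]`

`O=C/[CH:5]=[CH:2]/C(F)(F)F.C[C:6](=[O:8])[O:10][OH:4]>>O=C[C@@H:5]1[C@@H:2](C(F)(F)F)[O:4]1.C[C:6]([OH:8])=[O:10]`

One class holds both reactions shown: taken from left to right as drawn, either one is an epoxidation of an alkene by a peracid (the Prilezhaev reaction).

Single change between the two: the group on C6 is a trifluoromethyl group in the trifluoromethyl member and a methyl group in the methyl member. Left-hand side of each: an alkene with the double bond C5-C2, an aldehyde group on C5 and a trifluoromethyl group on C2, plus a peracid whose chain runs from C6 through O10 and O4 to H4, with O8 doubly bonded to C6. Right-hand side of each: an epoxide and a carboxylic acid. Note the ring: three-membered, the same epoxide in both members. Bonds new on the right in both: C5-O4, C2-O4 and H4-O8. Gone from the left: O4-H4 and O4-O10. C5-C2 drops to a single bond, C6-O8 drops to a single bond, and O10-C6 rises to a double bond. Now the changed group. On the left-hand side it sits on C6, an atom whose bonds to O8 and O10 change, and O10 stands between C6 and O4. On the right-hand side it sits on C6 of the acid, next to O8 and O10, and the epoxide holds no atom of it.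

The four numbers rest on the structures optimised at B3LYP-D3(BJ)/def2-SVP; gas phase and electronic energy are common to the four reaction energies; either member's reaction energy is a difference between the separate, relaxed molecules of the two sides: right-hand side less left-hand side; two reaction energies within 1.0 kcal/mol of each other are too close to call; otherwise the more negative one is named as the lower. The reaction energies at B3LYP-D3(BJ)/def2-SVP are -48.0 kcal/mol (the trifluoromethyl member) and -44.5 kcal/mol (the methyl member): the trifluoromethyl member is lower in reaction energy by 3.5 kcal/mol. At ωB97M-V/def2-TZVP the trifluoromethyl member shows a reaction energy of -50.2 kcal/mol, the methyl member one of -46.9 kcal/mol: the trifluoromethyl member is lower in reaction energy by 3.3 kcal/mol. The difference, the methyl member's reaction energy less the trifluoromethyl member's, is what a formal exchange would cost or give: the methyl member's reaction forwards together with the trifluoromethyl member's backwards. The trifluoromethyl member's reaction energy shifts by -2.2 kcal/mol between B3LYP-D3(BJ)/def2-SVP and ωB97M-V/def2-TZVP; the methyl member's shifts by -2.4 kcal/mol; that takes the difference from +3.5 kcal/mol to +3.3 kcal/mol: a change of 0.2 kcal/mol. Within the class (570 counted pairs from 412 reactions), 0.2 kcal/mol is the median size of a difference's change, 1.8 kcal/mol that of a reaction energy's shift; in eight pairs out of ten the change is 0.5 kcal/mol or less; ranking is possible at B3LYP-D3(BJ)/def2-SVP for 314 pairs: at ωB97M-V/def2-TZVP the ranking comes out the same in 289, opposite in none, too close to call in 25; this pair is part of that count. For one more pair from the class, take the difference as it stands at B3LYP-D3(BJ)/def2-SVP and use that value at ωB97M-V/def2-TZVP: eight pairs out of ten stay within 0.5 kcal/mol; the lower member stays the lower in 289 of 314 pairs that can be ranked; one reaction energy alone shifts by 1.8 kcal/mol in the median, at least double the 0.2 kcal/mol of a difference; what is measured is the change of level, not the error of either level. In this pair the difference changes by 0.2 kcal/mol, within the rule's 0.5 kcal/mol; the trifluoromethyl member stays the lower member, at B3LYP-D3(BJ)/def2-SVP and at ωB97M-V/def2-TZVP.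

How often such an estimate holds was counted on some computed cases of the class; for further cases it may hold less often.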